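Start with the groups around the reacting atoms in the drawing `C[C@@H:3]1[CH:9]=[C:5](Oc2ccccc2)[CH2:6][C:8](=O)[O:4]1>>C/[CH:3]=[CH:9]\[C:5](Oc1ccccc1)=[CH2:6].O=[C:8]=[O:4]`: C3 carries a methyl group and is a stereocentre, C8 carries a carbonyl oxygen, and the phenoxy group sits on C5, the neighbour of C6. The step drawn here, read from left to right, is a retro-hetero-Diels-Alder loss of carbon dioxide from a 3,6-dihydro-2-pyranone to a diene. The left side is one molecule, `C[C@@H:3]1[CH:9]=[C:5](Oc2ccccc2)[CH2:6][C:8](=O)[O:4]1`, a six-membered ring with an ester group built into it and one carbon-carbon double bond. The right side is two molecules: the open-chain diene `[CH2:6]=[C:5](/[CH:9]=[CH:3]\C)Oc1ccccc1` and carbon dioxide, `O=[C:8]=[O:4]`. The ring is cut at two places. C3-O4 breaks, which parts the ring oxygen from the methyl-bearing carbon. C6-C8 breaks, which parts the carbonyl carbon from the ring methylene. The piece cut out holds C8, O4 and the carbonyl oxygen, and it leaves as carbon dioxide. The product side has no bond between atoms that were apart on the left; what is new there are double bonds between atoms already joined. O4-C8 rises to a double bond, which gives C8 a double bond to each oxygen. C9-C3 rises to a double bond, C6-C5 rises to a double bond, and C5-C9 drops to a single bond. C6 is now the methylene end of the diene, and C3 is its methyl-bearing end. The stereocentre at C3 is gone, and the new C9-C3 double bond is drawn cis, with the methyl group and C5 on the same side. In this class one molecule becomes two; a reaction energy here is the product side's energy less the reactant side's, taken between the separate, relaxed molecules of the two sides; geometries, harmonic frequencies and energies are all computed at B3LYP-D3(BJ)/def2-SVP in the gas phase; 298.15 K, every species an ideal gas at 1 atm. This step's reaction energy: 5.0 kcal/mol in electronic energy, -9.6 kcal/mol in free energy; the correction is -14.6 kcal/mol. The entropy term alone comes to -12.2 kcal/mol: two molecules move and turn freely where one did, and what was vibration is now free motion; the rest of the correction, -2.4 kcal/mol, is zero-point energy and thermal enthalpy. For the 8,144 computed steps of whatever class in which one molecule becomes two, the largest with 24 non-hydrogen atoms, around a median of -15.1 kcal/mol, four in five of the corrections lie from -17.1 kcal/mol to -13.3 kcal/mol; for a step whose class is not counted, that gives: electronic reaction energy less 15.1 kcal/mol, margin 2.0 kcal/mol. That margin comes from the steps counted, most of which lose a small molecule, and does not hold for every class: many steps that split a molecule take off about 18 kcal/mol. In this one class 492 steps are counted: median correction -14.5 kcal/mol, four fifths of them between -15.2 kcal/mol and -13.7 kcal/mol; this step lies inside that range. For a further step of the class: take 14.5 kcal/mol off its electronic reaction energy to obtain the one in free energy; margin 0.8 kcal/mol, as far as that range reaches from the median; it is the correction's spread that the margin measures: how accurate the reaction energy is at this level is another matter. The coarser rule, worked on this step, gives -10.1 kcal/mol where the calculation has -9.6 kcal/mol: 0.5 kcal/mol apart, inside the coarser rule's margin of 2.0 kcal/mol. The class's rule yields 5.0 kcal/mol less 14.5 kcal/mol, that is -9.5 kcal/mol, and leaves 0.1 kcal/mol to the computed -9.6 kcal/mol: inside the class's margin of 0.8 kcal/mol; on this step the class's rule is the closer of the two.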